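We start at the alkene. In `CC(C)O[CH:3]=[C:6](C)C` the carbon C3 carries one hydrogen and an isopropoxy group, and its neighbour C6 carries two methyl groups. In `CCOC(=O)[CH:3]=[C:6](C)C` C6 looks just the same, and C3 carries an ethoxycarbonyl group in place of the isopropoxy. That is our one change, and it stands on an atom that gains a bond. The partner on the other side is `[CH:8]#[N+:4][NH-:9]`, with a formal positive charge on N4 and a formal negative charge on N9. Here is the step as we draw it for the isopropoxy member: `[CH:8]#[N+:4][NH-:9].CC(C)O[CH:3]=[C:6](C)C>>CC(C)O[C@@H:3]1[CH:8]=[N:4][NH:9][C:6]1(C)C`. C8-C3 forms, N9-C6 forms, C3-C6 drops to a single bond, C8-N4 drops from a triple to a double bond, and a ring of five atoms closes. The same bonds change in the ethoxycarbonyl member.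

What should the change do? The forecaster reasoned that this partner would act as a nucleophilic dipole and would use its high occupied orbital on the empty orbital of the alkene. It reasoned that the ethoxycarbonyl group would pull that empty orbital down and, mistakenly, that it would make C3 the electron-poor site for C8; such a group in fact makes the far carbon, C6, the electron-poor one. The forecaster expected the isopropoxy oxygen to feed a lone pair into the double bond, raising both alkene orbitals and enriching C3, though that last point is probably mistaken, as such donation enriches the far carbon, C6. The forecaster concluded that the ethoxycarbonyl member would have the lower barrier, and it guessed a size for the gap.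

Energies are given in electronic energy at ωB97M-V/def2-TZVP//B3LYP-D3(BJ)/def2-SVP in the gas phase and a barrier is counted from the separated molecules, unless something else is named. The blind forecast that the ethoxycarbonyl member would have the lower barrier holds: the barrier in electronic energy above the separated molecules at ωB97M-V/def2-TZVP//B3LYP-D3(BJ)/def2-SVP in the gas phase for the ethoxycarbonyl member, 6.7 kcal/mol, is lower than that for the isopropoxy member, 12.5 kcal/mol. As to the size, the blind forecast of 5.0 kcal/mol for the gap by which the ethoxycarbonyl member would lie below the other, both barriers taken in electronic energy above the separated molecules at ωB97M-V/def2-TZVP//B3LYP-D3(BJ)/def2-SVP in the gas phase, came out 0.8 kcal/mol too small, which counts as a hit. Side by side in the calculation, the barrier in electronic energy above the separated molecules at ωB97M-V/def2-TZVP//B3LYP-D3(BJ)/def2-SVP in the gas phase of the isopropoxy member lies 5.8 kcal/mol above that of the ethoxycarbonyl member.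

Now we turn to the two transition states, and we need our conventions for them. By bond order is meant the Wiberg bond order in the IAO basis, by charge the IAO charge, at B3LYP-D3(BJ)/def2-SVP. The transition state is early in both members. The new bonds come next. We ask about C8-C3, whose carbon C3 carries the group we changed, and we set N9-C6 beside it. C8-C3 and N9-C6 are about equally far along at the transition state of the isopropoxy member, and N9-C6 and C8-C3 are about equally far along at the transition state of the ethoxycarbonyl member. The two members are about the same in the mean share of their change in bond order that the two forming bonds have made, the charge on N9 and the synchronicity, all at the transition state.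

Where the step ends is our next question. At its close, the reaction energy in electronic energy between the separate, relaxed molecules of the two sides at ωB97M-V/def2-TZVP//B3LYP-D3(BJ)/def2-SVP in the gas phase for the ethoxycarbonyl member, -65.9 kcal/mol, and that for the isopropoxy member, -65.1 kcal/mol, are about the same.

Now we write the charges of the reacting carbons on the board, member against member. On C3, the atom with the changed group, the charge on C3 at the transition state of the isopropoxy member, 0.04 e, is more positive than that at the transition state of the ethoxycarbonyl member, -0.24 e. On C6, the carbon with the two methyl groups, the charge on C6 at the transition state of the ethoxycarbonyl member, 0.09 e, is more positive than that at the transition state of the isopropoxy member, 0.01 e. Then C8, the carbon that bonds to C3: the charge on C8 at the transition state of the isopropoxy member, -0.19 e, is more negative than that at the transition state of the ethoxycarbonyl member, -0.12 e.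

And does the charge on C8 go along with the barrier?

In this pair the lower barrier in electronic energy above the separated molecules at ωB97M-V/def2-TZVP//B3LYP-D3(BJ)/def2-SVP in the gas phase goes with the less negative charge on C8 at the transition state.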